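What do the drawings commit us to, before any number comes in? The reaction as drawn is `[NH:7]=[CH2:3].[H]/N=[CH:6]\[CH:4](C=C)[NH2:9]>>[H]/[N:9]=[CH:4]\C=C.[H]/N=[CH:6]\[CH2:3][NH2:7]`. C4 carries a vinyl group, the amino nitrogen N9 with its hydrogen H9, and the imine carbon C6, whose own nitrogen bears one hydrogen. The partner is the plain imine with a methylene end at C3, double-bonded to N7, and N7 bears one hydrogen. On the other side of the arrow, N9 and C4 stand joined by a double bond with the vinyl group still on C4, C3 sits as a methylene between C6 and N7, and the former H9 sits on N7.

Setting the two sides against each other tells what must happen. Two bonds form, C3-C6 and N7-H9. Two bonds break, C6-C4 and H9-N9. C4-N9 rises to a double bond and C3-N7 drops to a single bond. So the carbon C6 moves from C4 to C3, and H9 moves from N9 to N7. Read in sequence, C3, C6, C4, N9, H9 and N7 make a closed path, and in the calculation the reacting atoms form a ring of six atoms at the transition state.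

The drawing settles nothing further, and a sceptic needs to know more. Where on the path does the transition state lie? How high is it? Do the bonds change together, or one after the other? What energy separates the two ends of the path?

The terms have to be fixed for any of this. What follows is electronic energy at B3LYP-D3(BJ)/def2-SVP in the gas phase wherever nothing else is named, with each barrier counted from the complex of the two partners. Charges are IAO charges and bond orders are Wiberg bond orders in the IAO basis.

The location of the saddle point comes up for inspection now. The transition state comes at 50% of the stretch of the path in which the bonds change, and judged by how far the bond changes have come, the transition state is central. What has to be looked at there is the ring, with the four bonds that form or break. 50% into the stretch of the path in which the bonds change, the electronic energy at B3LYP-D3(BJ)/def2-SVP in the gas phase stands at 51.2 kcal/mol above the complex of the two partners; C3-C6 is 1.98 Å long (bond order 0.48), N7-H9 is 1.55 Å long (0.24), C6-C4 is 2.19 Å long (0.33), H9-N9 is 1.10 Å long (0.66).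

How high is the climb, then? It comes out as a 51.2 kcal/mol barrier in electronic energy above the complex of the two partners at B3LYP-D3(BJ)/def2-SVP in the gas phase, and beside it stands a 62.0 kcal/mol barrier in electronic energy above the complex of the two partners at ωB97M-V/def2-TZVP//B3LYP-D3(BJ)/def2-SVP in the gas phase.

Of the two new bonds, which has come further at the saddle point? At the transition state, C3-C6 is further along than N7-H9. And of the two bonds being lost? C6-C4 is further along than H9-N9 at the transition state.

A single snapshot cannot give the sequence, so the whole stretch has to be asked. Does one bond move ahead of the others? Along the path C6-C4 changes before H9-N9, and along the path H9-N9 and N7-H9 change together. In positions along the stretch, C6-C4 reaches half of its change at 39% of the stretch of the path in which the bonds change, while H9-N9 reaches half of its change at 61% of that stretch. Does the path pass through more than one stage? The path has a single stage.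

One point on the far side of the saddle remains to be checked: how long C3-C6 and C6-C4 stand there, and what bond order H9-N9 and N7-H9 carry. 99% into the stretch of the path in which the bonds change, the electronic energy at B3LYP-D3(BJ)/def2-SVP in the gas phase stands at 5.5 kcal/mol above the complex of the two partners; C3-C6 is 1.56 Å long (bond order 0.96), N7-H9 is 1.04 Å long (0.82), C6-C4 is 2.56 Å long (0.02), H9-N9 is 1.77 Å long (0.10). At 99% of that stretch the path is not yet at its end: the energy there lies 13.4 kcal/mol above the minimum at the product end of the path. The calculation gives a reaction energy of -7.9 kcal/mol in electronic energy between the minima at the two ends of the path at B3LYP-D3(BJ)/def2-SVP in the gas phase.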